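The groups at the reacting atoms can be read from the reaction as drawn: `c1coc([C:3]2=[CH:9][C@H:6]3O[C@@H:8]2[CH:7]=[CH:4]3)c1>>[CH:4]#[CH:7].c1coc(-[c:3]2[cH:8]o[cH:6][cH:9]2)c1`. As drawn, from left to right, this step is a retro-Diels-Alder loss of an alkyne from a 7-oxanorbornadiene to a furan.

The starting molecule is a bicycle with two bridgehead carbons, C6 and C8, each carrying one hydrogen and each bonded to the bridging oxygen. Two carbon bridges span these bridgeheads. One runs from C8 through C7 and C4 to C6; its double bond joins C7 and C4, and each of these two carbons carries one hydrogen and no other group. The other runs from C8 through C3 and C9 to C6; its double bond joins C3 and C9. C9 carries one hydrogen, and C3 carries the sole substituent of the molecule, a furyl group attached through the furan carbon next to the furan oxygen. None of the bonds inside that furan ring changes in this step.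

The substituent therefore stands on a reacting atom, C3, and C3 is bonded to C8, one end of the breaking bond C8-C7. C9, with its hydrogen, is bonded to C6, one end of the other breaking bond, C6-C4. The two breaking bonds thus differ as drawn, in what stands next to their bridgehead ends.

Two bonds break in this step, C8-C7 and C6-C4. No bond appears between atoms that were unconnected in the reactant: every other change runs along a bond already present. C4-C7 rises to a triple bond, and these two carbons leave as ethyne. In the other fragment, the oxygen stays bonded to C6 and C8, and the oxygen, C6, C9, C3 and C8 make up the five-membered ring of the new furan. Written with alternating bonds, that ring has C8-C3 and C9-C6 each risen to a double bond, while C3-C9 drops to a single bond. The furyl group stays on C3, which is one atom removed from the oxygen of the new ring, so the product is a bifuran, two furan rings joined by a single bond.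

The structures end there: how far the two breaking bonds have come at the saddle point, and where this step stands among others of its kind, is a question for the calculation.

How far a bond has come means the share that it has made of its change in Wiberg bond order between the path's two ends; energies are electronic, at B3LYP-D3(BJ)/def2-SVP, in the gas phase, counted from the minimum at the reactant end of the path. The barrier comes to 37.2 kcal/mol, the reaction energy to +11.2 kcal/mol. The saddle point has C8-C7 at 2.08 Å (bond order 0.42) and C6-C4 at 2.24 Å (bond order 0.35). On the mean the two breaking bonds have come 60% of their way at the saddle point; the 90 steps of its class computed alike show a median of 60%, eight of ten between 59% and 62%: this step lies at that median. Halved at the median of their reaction energies, +11.2 kcal/mol, these steps show a median of 60% at the saddle points of the less uphill half and of 61% in the other half: within a point of each other: in this class the two halves do not part; this step is of the less uphill half. Three classes computed alike, in the order of their median reaction energies, each with that median and with the median of how far the bonds have come at its saddle points: a retro-Diels-Alder loss of dinitrogen from a 3,6-dihydropyridazine to a diene, 274 steps: -31.5 kcal/mol, 38%; a [3,3]-sigmatropic rearrangement of an allylic imidate to an amide (the Overman type), 90 steps: -19.1 kcal/mol, 45%; this step's class, 90 steps: +11.2 kcal/mol, 60%. A next step of this step's class has 2 points to allow for around the class's median: eight of ten or more of its steps keep within that.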